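How high is the barrier in `N#Cc1ccc([N:5]=[N+:2]=[N-:4])cc1.COC(=O)C[C:1]#[CH:3]>>COC(=O)C[c:1]1[n:4][n:2][n:5](-c2ccc(C#N)cc2)[cH:3]1`, and what does the transition state look like?

On seeing these two structures, the forecaster thought that the alkyne would be essentially unactivated because a methylene would insulate its ester group. We can follow that thought once the drawing is clear, so let us read it slowly. The step drawn here, read from left to right, is a 1,3-dipolar cycloaddition of an azide to an alkyne. Partner A is `N#Cc1ccc([N:5]=[N+:2]=[N-:4])cc1`, which bears N2, N4 and N5, and partner B is `[CH:3]#[C:1]CC(=O)OC`, which bears C1 and C3. In partner A the aryl ring stands on N5 and carries a cyano group, N2 is the central nitrogen, and N4 is the terminal one. In partner B, C3 is the terminal alkyne carbon with its hydrogen, while C1 carries the methylene and the ester group beyond it. Two new bonds are drawn, N5-C3 and N4-C1. The product on the right holds a five-membered ring with three adjacent nitrogens.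

Now back to the forecaster. It reasoned that the cyano group would make the azide a somewhat better electrophile. With that azide and that alkyne in mind, it guessed a figure for the barrier. The forecaster expected N5-C3 to be the shorter forming bond because C3 would be the easier carbon to reach and, it mistakenly thought, N5 would carry more of the electrophilic character from the cyano-bearing ring, though the electrophilic end of an azide is the terminal nitrogen, here N4. It expected N4-C1 to be somewhat longer. The forecaster pictured both distances as still far from the final ring bonds and the alkyne as only modestly bent, so the transition state should lie early.

Now let us turn to the calculation. The optimised saddle point has a single imaginary frequency of 388i cm-1. The path runs in one stage. Take the bond to the terminal carbon, where the saddle point shows N5-C3 measuring 2.23 Å at the transition state. The forecast of 2.20 Å for N5-C3 proved 0.03 Å too short, which counts as a hit. The other forming bond comes next, with N4-C1 measuring 2.13 Å. On that bond, the forecast of 2.30 Å for N4-C1 proved 0.17 Å too long. Set side by side, N4-C1 at the transition state, 2.13 Å, is shorter than N5-C3, 2.23 Å. The same two bonds close the ring with N5-C3 measuring 1.37 Å at the product end of the path and N4-C1 measuring 1.37 Å. In the motion across the saddle point, of the stretching of the two forming bonds in the imaginary mode, N4-C1 makes up 71%.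

Distances alone give only part of the answer on how far the bonds have come, so we need a second measure: the charges are IAO charges and the bond orders are of Wiberg's kind, in the IAO basis, at B3LYP-D3(BJ)/def2-SVP. The new bonds stand at a bond order of 0.26 for N5-C3 at the transition state and a bond order of 0.31 for N4-C1. Of the bonds already present in the partners, the saddle point has a bond order of 2.11 for N2-N4 and a bond order of 2.53 for C3-C1. The two forming bonds have made 23% of their change in bond order on average. The blind forecast that the transition state would be early holds: this is an early transition state.

That leaves the energy, and here a convention is needed: the level is ωB97M-V/def2-TZVP//B3LYP-D3(BJ)/def2-SVP in the gas phase, the energies are given in electronic energy and a barrier is counted from the separated molecules, unless something else is named. The cost of reaching this geometry can be split into what each partner pays and what their contact gives back. The 19.5 kcal/mol of electronic energy to distort partner A, the 8.0 kcal/mol of electronic energy to distort partner B and the electronic interaction energy of -14.0 kcal/mol between them add up to the barrier of 13.5 kcal/mol in electronic energy above the separated molecules at B3LYP-D3(BJ)/def2-SVP in the gas phase. Comparing the two partners, the electronic distortion energy of partner B at B3LYP-D3(BJ)/def2-SVP in the gas phase, 8.0 kcal/mol, is smaller than that of partner A, 19.5 kcal/mol. The step as a whole comes to a reaction energy of -74.2 kcal/mol between the separate, relaxed molecules of the two sides, in electronic energy at ωB97M-V/def2-TZVP//B3LYP-D3(BJ)/def2-SVP in the gas phase. The climb to the saddle point comes out as a 19.6 kcal/mol barrier above the separated molecules, in electronic energy at ωB97M-V/def2-TZVP//B3LYP-D3(BJ)/def2-SVP in the gas phase. The blind forecast of 26.0 kcal/mol for the barrier in electronic energy above the separated molecules at ωB97M-V/def2-TZVP//B3LYP-D3(BJ)/def2-SVP in the gas phase proved 6.4 kcal/mol too high.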